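`C[S:1]C.C[CH:2](C)[F:6]`

Let us stand at the board and read the drawing. S1 bears two methyl groups, and C2 carries two methyl groups, one hydrogen and F6. We write the step out as drawn: `C[S:1]C.C[CH:2](C)[F:6]>>C[S+:1](C)[CH:2](C)C.[F-:6]`. The step drawn here, read from left to right, is a bimolecular alkylation of a sulfide by an alkyl halide to a sulfonium salt. Two changes can be read off the drawing: S1-C2 forms and C2-F6 breaks. Both partners on the left are neutral, and the right side shows a sulfonium cation and a fluoride anion.

From the structures alone, one would expect a difficult step. The forecaster reasoned that fluoride should be a very poor leaving group, with a short and strong carbon-fluorine bond. The forecaster thought the neutral sulfide should be a weak nucleophile. It argued that a weak nucleophile pushing out a poor leaving group should make the barrier hard to cross, and that two ions forming from two neutrals should make it harder. It reasoned that the leaving group would be reluctant, so the sulfur should come close and begin bonding before the fluorine would let go. The forecaster concluded that the transition state should be late and that S1-C2 should change before C2-F6. It expected no intermediate, and it expected the path to run in a single stage through one transition state.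

Now we turn to the path itself, and we begin by fixing our terms: what follows is electronic energy at B3LYP-D3(BJ)/ma-def2-SVP (with p functions on hydrogen) in a conductor-like polarizable continuum model of acetonitrile wherever nothing else is named, with each barrier counted from the complex of the two partners; the geometries were optimised in that medium too. For the bonds, by bond order is meant the Wiberg bond order in the IAO basis, by charge the IAO charge. On the shape of the path, the blind forecast that the path would run in one stage holds: the path has a single stage.

We keep our eyes on S1 and F6, the two atoms joined to C2 in the bonds that change: at 26% of the stretch of the path in which the bonds change the electronic energy at B3LYP-D3(BJ)/ma-def2-SVP (with p functions on hydrogen) in a conductor-like polarizable continuum model of acetonitrile is 25.3 kcal/mol above the complex of the two partners, with S1-C2 at 2.72 Å (bond order 0.13), C2-F6 at 1.83 Å (0.53).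

Where does the transition state lie? The transition state comes at 54% of the stretch of the path in which the bonds change. Our attention stays on S1-C2 and C2-F6 at that saddle point: at 54% of the stretch of the path in which the bonds change the electronic energy at B3LYP-D3(BJ)/ma-def2-SVP (with p functions on hydrogen) in a conductor-like polarizable continuum model of acetonitrile is 31.9 kcal/mol above the complex of the two partners, with S1-C2 at 2.47 Å (bond order 0.41), C2-F6 at 2.15 Å (0.24).

How high is the saddle point? The climb in the calculation comes out as a 40.2 kcal/mol barrier in electronic energy above the complex of the two partners at ωB97M-V/def2-TZVP//B3LYP-D3(BJ)/ma-def2-SVP (with p functions on hydrogen) in a conductor-like polarizable continuum model of acetonitrile. Beside it stands a 31.9 kcal/mol barrier in electronic energy above the complex of the two partners at B3LYP-D3(BJ)/ma-def2-SVP (with p functions on hydrogen) in a conductor-like polarizable continuum model of acetonitrile. The blind forecast of 38.0 kcal/mol for the barrier in electronic energy above the complex of the two partners at B3LYP-D3(BJ)/ma-def2-SVP (with p functions on hydrogen) in a conductor-like polarizable continuum model of acetonitrile came out 6.1 kcal/mol too high.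

How far have the bond changes come at the saddle point? The blind forecast that the transition state would be late does not hold: judged by how far the bond changes have come at the transition state, 59% on average (under 40% early, over 60% late), the transition state is central; the per cent of the stretch says where it lies on the way, which is another measure. C2-F6 is further along than S1-C2 at the transition state.

Do the two bonds change together or one after the other? The blind forecast that S1-C2 would change before C2-F6 along the path does not hold: along the path S1-C2 lags behind C2-F6. In terms of the stretch, C2-F6 reaches half of its change at 37% of the stretch of the path in which the bonds change, and S1-C2 reaches half of its change at 59% of that stretch.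

The point at 54% of the stretch of the path in which the bonds change is not the path's end: its energy stands 21.0 kcal/mol above the minimum at the product end of the path. The calculation gives a reaction energy of 10.9 kcal/mol in electronic energy between the minima at the two ends of the path at B3LYP-D3(BJ)/ma-def2-SVP (with p functions on hydrogen) in a conductor-like polarizable continuum model of acetonitrile.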